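Look at the left side of `COC(=O)[C:4]1=[C:3](OC(C)C)[CH2:9][S:2](=O)(=O)[CH2:5]1>>COC(=O)[C:4]([C:3](OC(C)C)=[CH2:9])=[CH2:5].O=[S:2]=O`: the sulfone sulfur S2 sits between two methylene carbons, C5 and C9. C5 is attached to C4, which carries the methyl ester, and C9 is attached to C3, which carries the isopropoxy group. The ring has five atoms, and its double bond runs between C3 and C4.

The step drawn here, read from left to right, is a cheletropic loss of sulfur dioxide from a 3-sulfolene to a diene.

Reading the drawing from left to right, C9-S2 and C5-S2 break, C9-C3 rises to a double bond, C4-C5 rises to a double bond, and C3-C4 drops to a single bond. The sulfur leaves with its two oxygens.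

The forecaster reasoned that the isopropoxy group on C3 pushes electron density in and that the ester group on C4 draws it away. That push and pull should lower the barrier relative to an unsubstituted ring. The forecaster thought that breaking two carbon-sulfur bonds to make only pi bonds and a free small molecule should be costly in electronic energy. It reasoned that substituents on the inner carbons would twist the diene, and that this would remove part of the conjugation gain. The forecaster concluded that the reaction should be uphill in electronic energy, with product conjugation keeping it from being worse.

Now for the energies: the level is ωB97M-V/def2-TZVP//B3LYP-D3(BJ)/def2-SVP in the gas phase and the energies are given in electronic energy, unless something else is named; a barrier is counted from the reactant at its lowest located minimum. The climb to the saddle point comes out as a barrier of 33.5 kcal/mol in electronic energy above the reactant at its lowest located minimum at ωB97M-V/def2-TZVP//B3LYP-D3(BJ)/def2-SVP in the gas phase. On that climb, the blind forecast of 36.0 kcal/mol for the barrier in electronic energy above the reactant at its lowest located minimum at ωB97M-V/def2-TZVP//B3LYP-D3(BJ)/def2-SVP in the gas phase was 2.5 kcal/mol too high.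

A barrier can be quoted in several kinds of energy from this one saddle point. The zero-point term leaves a barrier of 31.8 kcal/mol in electronic energy with zero-point energy above the reactant at its lowest located minimum at ωB97M-V/def2-TZVP//B3LYP-D3(BJ)/def2-SVP in the gas phase. The enthalpy of activation is the heat content of the saddle point minus that of the reactant. Quoted that way, the climb is a barrier of 32.0 kcal/mol in enthalpy above the reactant at its lowest located minimum at ωB97M-V/def2-TZVP//B3LYP-D3(BJ)/def2-SVP in the gas phase. Free energy brings a barrier of 31.6 kcal/mol in free energy (harmonic, 1 atm) above the reactant at its lowest located minimum at ωB97M-V/def2-TZVP//B3LYP-D3(BJ)/def2-SVP in the gas phase. Treating the low modes after Grimme gives a barrier of 31.5 kcal/mol in free energy (low modes after Grimme, 1 atm) above the reactant at its lowest located minimum at ωB97M-V/def2-TZVP//B3LYP-D3(BJ)/def2-SVP in the gas phase. The standard state comes next, with a barrier of 31.6 kcal/mol in free energy (harmonic, 1 M) above the reactant at its lowest located minimum at ωB97M-V/def2-TZVP//B3LYP-D3(BJ)/def2-SVP in the gas phase and a barrier of 31.5 kcal/mol in free energy (low modes after Grimme, 1 M) above the reactant at its lowest located minimum at ωB97M-V/def2-TZVP//B3LYP-D3(BJ)/def2-SVP in the gas phase.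

Now keep the geometries and change the method. The barrier in electronic energy above the reactant at its lowest located minimum in the gas phase, always with the saddle point and the minima on both sides as optimised at B3LYP-D3(BJ)/def2-SVP, comes to 20.2 kcal/mol at B3LYP-D3(BJ)/def2-SVP, 22.3 kcal/mol at B3LYP/6-31G(d), 28.3 kcal/mol at M06-2X/6-311+G(d,p), 29.2 kcal/mol at ωB97X-D/6-311+G(d,p) and 33.5 kcal/mol at ωB97M-V/def2-TZVP. Each method can also be read as a shift from the one that supplied the geometries. Going from B3LYP-D3(BJ)/def2-SVP to B3LYP/6-31G(d)//B3LYP-D3(BJ)/def2-SVP, in electronic energy in the gas phase, raises the barrier, counted from the reactant at its lowest located minimum, by 2.0 kcal/mol. In the same way, going from B3LYP-D3(BJ)/def2-SVP to M06-2X/6-311+G(d,p)//B3LYP-D3(BJ)/def2-SVP, in electronic energy in the gas phase, raises the barrier, counted from the reactant at its lowest located minimum, by 8.1 kcal/mol. The last of these shifts is this one: going from B3LYP-D3(BJ)/def2-SVP to ωB97X-D/6-311+G(d,p)//B3LYP-D3(BJ)/def2-SVP, in electronic energy in the gas phase, raises the barrier, counted from the reactant at its lowest located minimum, by 8.9 kcal/mol.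

That leaves where the step ends up. The path has a 0.0 kcal/mol reaction energy in electronic energy between the minima at the two ends of the path at B3LYP-D3(BJ)/def2-SVP in the gas phase. It also has a 13.9 kcal/mol reaction energy in electronic energy between the minima at the two ends of the path at ωB97M-V/def2-TZVP//B3LYP-D3(BJ)/def2-SVP in the gas phase. The separated products show an 18.5 kcal/mol reaction energy in electronic energy between the separate, relaxed molecules of the two sides at ωB97M-V/def2-TZVP//B3LYP-D3(BJ)/def2-SVP in the gas phase. The blind forecast of 14.0 kcal/mol for the reaction energy in electronic energy between the separate, relaxed molecules of the two sides at ωB97M-V/def2-TZVP//B3LYP-D3(BJ)/def2-SVP in the gas phase was 4.5 kcal/mol too low.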